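In `CCC=[C:3]=[O:7]`, C3 is the central carbon of the ketene: it carries O7 and is double-bonded to a carbon that bears one ethyl group. In `C[C:6](C)=[C:4]=O`, C6 carries two methyl groups and C4 is the central carbon, with an oxygen of its own.

The step drawn here, read from left to right, is a [2+2] cycloaddition of two ketenes to a 4-alkylidene beta-lactone (the diketene type).

Which bonds change? C6-C3 and C4-O7 form, while C6-C4 and C3-O7 each drop to a single bond. The product `CC/C=[C:3]1\[O:7][C:4](=O)[C:6]1(C)C` holds a four-membered ring. C3 stays double-bonded to the carbon with the ethyl group, and C4 keeps its carbonyl oxygen.

What might the structures say about the height of the barrier? The forecaster reasoned that the two methyl groups should make C6 more nucleophilic. It expected C6 to attack the electrophilic carbon C3, with O7 closing onto C4. The forecaster mistakenly argued that two stable ketenes must be twisted out of conjugation; these ketenes are in fact highly reactive, and their double bonds are cumulated, not conjugated with each other. It thought that the ring should be assembled with considerable charge separation, and that both costs should weigh on the barrier.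

What about the energy of the whole step? The forecaster reasoned that two cumulated double bonds are traded for two single bonds and a ring. It expected a step that releases energy, though the ring should eat into the gain.

How high is the saddle point, then? A convention comes first: what follows is electronic energy at ωB97M-V/def2-TZVP on geometries from B3LYP-D3(BJ)/def2-SVP in the gas phase wherever nothing else is named, with each barrier counted from the separated molecules. The calculation gives a barrier of 16.2 kcal/mol in electronic energy above the separated molecules at ωB97M-V/def2-TZVP//B3LYP-D3(BJ)/def2-SVP in the gas phase. On the height of the saddle point, the blind forecast of 29.0 kcal/mol for the barrier in electronic energy above the separated molecules at ωB97M-V/def2-TZVP//B3LYP-D3(BJ)/def2-SVP in the gas phase lies 12.8 kcal/mol over the calculated value.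

Where does the step end? The product side carries a -34.6 kcal/mol reaction energy in electronic energy between the separate, relaxed molecules of the two sides at ωB97M-V/def2-TZVP//B3LYP-D3(BJ)/def2-SVP in the gas phase. The blind forecast of -18.0 kcal/mol for the reaction energy in electronic energy between the separate, relaxed molecules of the two sides at ωB97M-V/def2-TZVP//B3LYP-D3(BJ)/def2-SVP in the gas phase lies 16.6 kcal/mol over the calculated value.

From where else can the climb be counted? A second count comes to a barrier of 19.5 kcal/mol in electronic energy above the complex of the two partners at ωB97M-V/def2-TZVP//B3LYP-D3(BJ)/def2-SVP in the gas phase.

How does the number depend on the method, with all structures kept? With the saddle point and the minima on both sides kept as optimised at B3LYP-D3(BJ)/def2-SVP, the barrier in electronic energy above the separated molecules in the gas phase comes to 15.4 kcal/mol at B3LYP-D3(BJ)/def2-SVP, 17.8 kcal/mol at B3LYP-D3(BJ)/def2-TZVP, 17.3 kcal/mol at M06-2X/def2-TZVP, 18.2 kcal/mol at ωB97X-D/def2-TZVP and 16.2 kcal/mol at ωB97M-V/def2-TZVP. With the functional kept, going from B3LYP-D3(BJ)/def2-SVP to B3LYP-D3(BJ)/def2-TZVP//B3LYP-D3(BJ)/def2-SVP, in electronic energy in the gas phase, raises the barrier, counted from the separated molecules, by 2.4 kcal/mol. With the functional changed as well, going from B3LYP-D3(BJ)/def2-SVP to M06-2X/def2-TZVP//B3LYP-D3(BJ)/def2-SVP, in electronic energy in the gas phase, raises the barrier, counted from the separated molecules, by 1.9 kcal/mol, and going from B3LYP-D3(BJ)/def2-SVP to ωB97X-D/def2-TZVP//B3LYP-D3(BJ)/def2-SVP, in electronic energy in the gas phase, raises the barrier, counted from the separated molecules, by 2.8 kcal/mol.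

What does a surrounding continuum do to the climb? Going from the gas phase to a conductor-like polarizable continuum model of acetonitrile at B3LYP-D3(BJ)/def2-SVP, in electronic energy, lowers the barrier, counted from the separated molecules, by 5.6 kcal/mol. Likewise, going from the gas phase to the SMD (solvation model based on density) continuum model of acetonitrile at B3LYP-D3(BJ)/def2-SVP, in electronic energy, lowers the barrier, counted from the separated molecules, by 5.3 kcal/mol. Going from the gas phase to a conductor-like polarizable continuum model of toluene at B3LYP-D3(BJ)/def2-SVP, in electronic energy, lowers the barrier, counted from the separated molecules, by 2.9 kcal/mol, and going from the gas phase to the SMD (solvation model based on density) continuum model of toluene at B3LYP-D3(BJ)/def2-SVP, in electronic energy, lowers the barrier, counted from the separated molecules, by 1.8 kcal/mol.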